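`N#CC[C:7](CC#N)=[O+:8][O-:1].C1CC1C[OH:4]`

Look at the two molecules as drawn. One has C7 carrying two arms, each a methylene group with a cyano group on its end, and C7 is double-bonded to O8. O8 bears a formal plus charge and is joined to O1, which bears a formal minus charge. The other molecule has O4 carrying the hydrogen H4 and a methylene group. That methylene group is attached to a carbon ring. The ring has three members. Here is the step as drawn: `N#CC[C:7](CC#N)=[O+:8][O-:1].C1CC1C[OH:4]>>N#CC[C:7](CC#N)([O:8][OH:1])[O:4]CC1CC1`. As drawn, from left to right, this step is an addition of the O-H bond of a single water or alcohol molecule across a carbonyl oxide, computed in the gas phase.

Now read the changes off the drawing, as you would at the board. C7-O4 forms, O1-H4 forms and O4-H4 breaks, while C7-O8 drops to a single bond. So H4 moves from O4 to O1, and C7 carries four single bonds in the structure on the right. O8 and O1 carry no formal charge there. Two matters stay open in the drawing: where the transition state lies, and how the bonds change relative to one another.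

You need the terms of the calculation in hand. Here the level is B3LYP-D3(BJ)/def2-SVP in the gas phase, energies are told in electronic energy and a barrier is measured from the complex of the two partners, save where something else is named. Bond orders are Wiberg bond orders in the IAO basis.

Keep your eye on C7-O4, O1-H4 and O4-H4 as we walk along the path. The point at 3% of the stretch of the path in which the bonds change has an electronic energy at B3LYP-D3(BJ)/def2-SVP in the gas phase of 4.0 kcal/mol above the complex of the two partners, with 2.29 Å for C7-O4 (bond order 0.14), 1.85 Å for O1-H4 (0.10), 0.99 Å for O4-H4 (0.77).

Where does the transition state lie? 33% of the stretch of the path in which the bonds change lies before the transition state. How far have the three bonds come there? At the transition state the three forming and breaking bonds stand, on average, at 22% of their change in bond order; under 40% counts as early and over 60% as late, so it is early; the per cent of the stretch measures something else, the place on the way. How high is that point? The climb comes out as a 5.5 kcal/mol barrier above the complex of the two partners, in electronic energy at B3LYP-D3(BJ)/def2-SVP in the gas phase. Set next to it, you have a 3.8 kcal/mol barrier above the complex of the two partners, in electronic energy at ωB97M-V/def2-TZVP//B3LYP-D3(BJ)/def2-SVP in the gas phase.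

At the transition state, how does C7-O4 compare with O4-H4? C7-O4 is further along than O4-H4 at the transition state.

Do O1-H4 and O4-H4, the two bonds at H4, change one after the other or in concert? Along the path O1-H4 and O4-H4 change together. Along the path the bonds change in one stage. Where does each of the three bonds reach the midpoint of its change? C7-O4 is half changed at 47% of the stretch of the path in which the bonds change, O1-H4 is half changed at 49% of that stretch, and O4-H4 is half changed at 50% of that stretch.

Now take C7-O4, O1-H4 and O4-H4 again, on the other side of the barrier. The point at 96% of the stretch of the path in which the bonds change has an electronic energy at B3LYP-D3(BJ)/def2-SVP in the gas phase of 29.4 kcal/mol below the complex of the two partners, with 1.44 Å for C7-O4 (bond order 0.95), 0.98 Å for O1-H4 (0.79), 1.83 Å for O4-H4 (0.07). From the point at 96% of that stretch the energy has 6.9 kcal/mol yet to fall to the minimum at the product end of the path. The step has a -36.3 kcal/mol reaction energy between the minima at the two ends of the path, in electronic energy at B3LYP-D3(BJ)/def2-SVP in the gas phase.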